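Bonds to sort out in `CC(C)/[CH:5]=[S+:4]/[O-:9].C[C:8]#[C:1]CC#N>>CC(C)[C@H:5]1[S:4][O:9][C:1](CC#N)=[C:8]1C`: C5-C8 and O9-C1 are the two new bonds, and the drawing has no bond that breaks. C5-S4 drops to a single bond. C8-C1 is drawn as a triple bond on the left and as a double bond on the right. On the left, C5 carries the isopropyl group and one hydrogen, S4 bears the formal plus charge and O9 bears the formal minus charge. In the alkyne, C8 carries the methyl group and C1 the cyanomethyl group. The product is a neutral five-membered ring, running C5, S4, O9, C1, C8 and back to C5. At the saddle point the reacting atoms form a ring of five atoms.

The step drawn here, read from left to right, is a 1,3-dipolar cycloaddition of a sulfine (a thiocarbonyl oxide) to an alkyne. This sulfine has two forms, and this step starts from the one with the larger group on carbon across from the oxygen; its barrier and reaction energy count from that form alone.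

Where the structures come from: the saddle point and the minima on both sides were optimised at B3LYP-D3(BJ)/def2-SVP in gas phase. Every other level here is a single point on those geometries. Open questions for later me: how high is the barrier at the geometry's own level, what do the other levels give on these structures, and how far does each one stand from the geometry's own number?

Convention for these notes: energies are given in electronic energy at B3LYP-D3(BJ)/def2-SVP in the gas phase and a barrier is counted from the separated molecules, unless something else is named. With the optimised structures as they stand, the step has a barrier that comes to 10.2 kcal/mol in electronic energy above the separated molecules at B3LYP-D3(BJ)/def2-SVP in the gas phase. Swapping the basis set brings a barrier that comes to 10.4 kcal/mol in electronic energy above the separated molecules at B3LYP-D3(BJ)/6-31G(d)//B3LYP-D3(BJ)/def2-SVP in the gas phase. Another functional on the geometry's own basis set brings a barrier that comes to 10.1 kcal/mol in electronic energy above the separated molecules at PBE0-D3(BJ)/def2-SVP//B3LYP-D3(BJ)/def2-SVP in the gas phase. Then the basis set changes once more, and the third single point has a barrier that comes to 17.8 kcal/mol in electronic energy above the separated molecules at PBE0-D3(BJ)/def2-TZVP//B3LYP-D3(BJ)/def2-SVP in the gas phase.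

Now the other end of the path, from the two molecules to the ring. The geometry's own level has a reaction energy of -65.3 kcal/mol in electronic energy between the separate, relaxed molecules of the two sides at B3LYP-D3(BJ)/def2-SVP in the gas phase. The first single point has a reaction energy of -63.4 kcal/mol in electronic energy between the separate, relaxed molecules of the two sides at B3LYP-D3(BJ)/6-31G(d)//B3LYP-D3(BJ)/def2-SVP in the gas phase. The second has a reaction energy of -72.3 kcal/mol in electronic energy between the separate, relaxed molecules of the two sides at PBE0-D3(BJ)/def2-SVP//B3LYP-D3(BJ)/def2-SVP in the gas phase. The third has a reaction energy of -54.3 kcal/mol in electronic energy between the separate, relaxed molecules of the two sides at PBE0-D3(BJ)/def2-TZVP//B3LYP-D3(BJ)/def2-SVP in the gas phase.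

Back to the barrier, and the distance of each single point from the geometry's own level, in the same order. For the basis set swap, going from B3LYP-D3(BJ)/def2-SVP to B3LYP-D3(BJ)/6-31G(d)//B3LYP-D3(BJ)/def2-SVP, in electronic energy in the gas phase, moves the barrier, counted from the separated molecules, by 0.2 kcal/mol: the two values count as about the same. For the second single point, going from B3LYP-D3(BJ)/def2-SVP to PBE0-D3(BJ)/def2-SVP//B3LYP-D3(BJ)/def2-SVP, in electronic energy in the gas phase, moves the barrier, counted from the separated molecules, by 0.1 kcal/mol: the two values count as about the same. For the third, going from B3LYP-D3(BJ)/def2-SVP to PBE0-D3(BJ)/def2-TZVP//B3LYP-D3(BJ)/def2-SVP, in electronic energy in the gas phase, raises the barrier, counted from the separated molecules, by 7.6 kcal/mol.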